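The forecaster reasoned from `c1ccc([C:1]#[N+:6][S-:9])cc1.c1coc(C[C:5]#[CH:8])n1>>c1ccc(-[c:1]2[n:6][s:9][cH:8][c:5]2Cc2ncco2)cc1` that the molecule on the left should be among the more reactive dipoles. Now read the drawing with me. The step drawn here, read from left to right, is a 1,3-dipolar cycloaddition of a nitrile sulfide to an alkyne. Partner A is `[S-:9][N+:6]#[C:1]c1ccccc1`, which bears C1, N6 and S9, and partner B is `[CH:8]#[C:5]Cc1ncco1`, which bears C5 and C8.

What can you read off these structures? C1 carries the phenyl ring. C5 carries a methylene link to the oxazole ring, and C8 carries only hydrogen. Which bonds must form? There are two new bonds, C1-C5 and S9-C8, and they close the new ring that holds C1, N6, S9, C8 and C5.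

Now follow the forecaster, and put yourself where it stood, with no number in hand. What about the height of the barrier? The forecaster judged the alkyne to be unactivated but open at C8. It reasoned that a small frontier gap should keep the electronic barrier low. The forecaster argued that a well-organized transition state of two molecules should pay an entropic penalty once free energies are counted from the separated molecules. It concluded that this penalty should stand on top of the electronic barrier.

And the lengths? The forecaster reasoned that sulfur is the larger and softer end, so its contact to C8 should be the longer one. It expected a shorter contact at C1-C5 between the phenyl-bearing carbon and the more substituted alkyne carbon. And the look of the transition state? The forecaster pictured both forming bonds as still stretched with the new ring not yet developed, and it concluded that the transition state should be central.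

Now to the calculation. Here the level is ωB97M-V/def2-TZVP//B3LYP-D3(BJ)/def2-SVP in the gas phase, energies are told in free energy (low modes after Grimme, 1 M) and a barrier is measured from the separated molecules, save where something else is named. How high is the climb? The calculation starts you off with a barrier that comes to 5.9 kcal/mol above the separated molecules, in electronic energy at B3LYP-D3(BJ)/def2-SVP in the gas phase. What is that figure made of? The 14.3 kcal/mol of electronic energy to distort partner A, the 10.4 kcal/mol of electronic energy to distort partner B and the electronic interaction energy of -18.8 kcal/mol between them add up to the barrier of 5.9 kcal/mol in electronic energy above the separated molecules at B3LYP-D3(BJ)/def2-SVP in the gas phase. Which partner pays for what? The electronic distortion energy of partner A at B3LYP-D3(BJ)/def2-SVP in the gas phase, 14.3 kcal/mol, is larger than that of partner B, 10.4 kcal/mol. And the frontier orbitals of the two partners? The gap from the HOMO of partner B to the LUMO of partner A at B3LYP-D3(BJ)/def2-SVP, 5.0 eV, is smaller than the gap from the HOMO of partner A to the LUMO of partner B at B3LYP-D3(BJ)/def2-SVP, 5.4 eV.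

Now the quantity you came for, the climb in free energy. The calculation arrives at a barrier that comes to 22.5 kcal/mol above the separated molecules, in free energy (low modes after Grimme, 1 M) at ωB97M-V/def2-TZVP//B3LYP-D3(BJ)/def2-SVP in the gas phase. The blind forecast of 24.5 kcal/mol for the barrier in free energy (low modes after Grimme, 1 M) above the separated molecules at ωB97M-V/def2-TZVP//B3LYP-D3(BJ)/def2-SVP in the gas phase turned out 2.0 kcal/mol too high, which counts as a hit. Past the saddle point lies a reaction energy that comes to -69.8 kcal/mol between the separate, relaxed molecules of the two sides, in free energy (low modes after Grimme, 1 M) at ωB97M-V/def2-TZVP//B3LYP-D3(BJ)/def2-SVP in the gas phase.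

Next, open up the geometry of the saddle point. It has a single imaginary frequency of 393i cm-1. At the carbon end the optimised structure has C1-C5 at 2.34 Å at the transition state. The forecast of 2.30 Å for C1-C5 turned out 0.04 Å too short, which counts as a hit. At the sulfur end it has S9-C8 at 2.65 Å. The forecast of 2.50 Å for S9-C8 turned out 0.15 Å too short, which counts as a hit. For scale, the path ends with C1-C5 at 1.45 Å at the product end of the path and S9-C8 at 1.72 Å.

One definition before the last question. By bond order is meant the Wiberg bond order in the IAO basis, by charge the IAO charge, at B3LYP-D3(BJ)/def2-SVP. Where has the charge gone? Partner A has given up 0.06 e of charge at the transition state, and partner B has taken up 0.06 e of charge at the transition state. How far have the two new bonds come? The saddle point carries a C1-C5 bond order of 0.23 at the transition state and an S9-C8 bond order of 0.26. Set against the whole path, C1-C5 stands at 19% of its change in bond order, and S9-C8 stands at 21% of its change in bond order. On average the two forming bonds stand at 20% of their change in bond order. The blind forecast that the transition state would be central does not hold: this is an early transition state.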